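`CC(C)C[C:9]1=[C:7](C(F)(F)F)[N:1](C)[C:6](=[O:2])[C:8]1=O>>CC(C)C[C:9](/[C:7](C(F)(F)F)=[N:1]/C)=[C:8]=O.[C-:6]#[O+:2]`

`CC(=O)N(C)[C:9]1=[C:7](C(F)(F)F)[N:1](C)[C:6](=[O:2])[C:8]1=O>>CC(=O)N(C)[C:9](/[C:7](C(F)(F)F)=[N:1]/C)=[C:8]=O.[C-:6]#[O+:2]`

Read from left to right, both reactions drawn here are of one class: each is a loss of carbon monoxide from a pyrrole-2,3-dione to an imidoylketene.

What stays the same in the isobutyl member and the acetyl(methyl)amino member is the core of the reactant: a five-membered ring of four carbons and one nitrogen, with one carbon-carbon double bond and two neighbouring carbonyl groups. Around that ring, N1 carries a methyl group and is bonded to C6 and C7. C7 carries a trifluoromethyl group and is joined by the ring double bond to C9. C6 is the carbonyl carbon that bears O2, and C8 is the second carbonyl carbon, bonded to C6 and C9. Two bonds break in each reaction, N1-C6 and C6-C8, and C6 is an end of both. Among the atoms that stay bonded, N1-C7 rises to a double bond, C9-C7 drops to a single bond, C8-C9 rises to a double bond, and C6-O2 rises to a triple bond.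

The one group that is changed stands on C9. In the isobutyl member it is an isobutyl group, bound through its methylene carbon; in the acetyl(methyl)amino member it is bound through a nitrogen that carries a methyl group and an acetyl group. C9 is an end of neither breaking bond and lies next to C8, an end of C6-C8. Each reaction gives two products: carbon monoxide, made of C6 and O2, and an open-chain imidoylketene that keeps the changed group on C9.

All barriers here are electronic energies in the gas phase; the energies at both levels rest on the geometries optimised at B3LYP-D3(BJ)/def2-SVP; both members' barriers are counted from the reactant at its lowest located minimum; no lower barrier is named where the two lie within 1.0 kcal/mol.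

The barriers at B3LYP/def2-SVP are 51.7 kcal/mol for the isobutyl member and 50.5 kcal/mol for the acetyl(methyl)amino member; between the two lies a gap of 1.2 kcal/mol, the acetyl(methyl)amino member being the lower.

For the isobutyl member the barrier at B3LYP-D3(BJ)/def2-SVP is 51.2 kcal/mol, for the acetyl(methyl)amino member it is 49.8 kcal/mol, a gap of 1.4 kcal/mol with the acetyl(methyl)amino member as the lower.

From B3LYP/def2-SVP to B3LYP-D3(BJ)/def2-SVP the isobutyl member's barrier moves by -0.5 kcal/mol and the acetyl(methyl)amino member's by -0.7 kcal/mol; the acetyl(methyl)amino member's barrier less the isobutyl member's makes a gap of -1.2 kcal/mol before the change and of -1.4 kcal/mol after, a move of 0.2 kcal/mol.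

Over 218 counted pairs, made of 155 reactions of this class, barriers move by 0.6 kcal/mol in the median, gaps by 0.2 kcal/mol, each taken without its sign; in eight of ten pairs the gap moves by 0.3 kcal/mol at most; the order that is called at B3LYP/def2-SVP, in 154 pairs, stands at B3LYP-D3(BJ)/def2-SVP in 147, is turned round in none and is too close to call in 7; the count takes in this pair too.

As for a further pair of this class, the gap at B3LYP/def2-SVP carries over to B3LYP-D3(BJ)/def2-SVP as it is, within 0.3 kcal/mol in eight cases of ten; a barrier by itself moves by 0.6 kcal/mol in the median, at least twice as far as a gap (0.2 kcal/mol); how true either level is lies outside these numbers.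

For this pair the gap's move is 0.2 kcal/mol: within the 0.3 kcal/mol that covers eight cases of ten; the order of the two holds, with the acetyl(methyl)amino member the lower at B3LYP/def2-SVP as at B3LYP-D3(BJ)/def2-SVP.

How often such an estimate holds was counted on some computed cases of the class; for further cases it may hold less often.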